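How does this sultine come apart, and where on the way does its transition state lie?

Start at the reactant end of the path, with the ring whole, and read the structure atom by atom: `COC(OC)[C:4]1=[CH:2][CH2:9][O:5][S@@:1](=O)[CH2:7]1`. The ring has six atoms: S1, O5, C9, C2, C4 and C7, in that order around. S1 is bonded to O5 and to C7, and it also carries a second oxygen, drawn with a double bond outside the ring. O5 links S1 to the methylene carbon C9. C9 is joined to C2, and C2 is joined to C4 by the one carbon-carbon double bond of the ring. C4 is joined to the methylene carbon C7, and C7 is bonded to S1. C4 also bears the only substituent, a carbon with two methoxy groups on it.

Now set that beside the reaction as drawn: `COC(OC)[C:4]1=[CH:2][CH2:9][O:5][S@@:1](=O)[CH2:7]1>>COC(OC)[C:4]([CH:2]=[CH2:9])=[CH2:7].O=[S:1]=[O:5]`. On the right stand two separate molecules, `C=CC(=C)C(OC)OC` and `O=S=O`, and the ring is gone. As drawn, from left to right, this step is a retro-hetero-Diels-Alder loss of sulfur dioxide from a sultine to a diene.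

Read the bonds off the two sides. Two bonds break: C7-S1 breaks, and C9-O5 breaks. C4-C2 drops to a single bond. C7-C4 rises to a double bond, C2-C9 rises to a double bond, and O5-S1 rises to a double bond. C4 keeps its substituent, and S1 keeps its second oxygen.

Two conventions come in here, ahead of any numbers. Energies are given in electronic energy at B3LYP-D3(BJ)/def2-SVP in the gas phase, unless something else is named, and a barrier is counted from the minimum at the reactant end of the path. Bond orders are Wiberg bond orders in the IAO basis and charges are IAO charges. The path runs in one stage.

Watch C7-S1 and C9-O5 as we go along it: at 2% of the stretch of the path in which the bonds change the electronic energy at B3LYP-D3(BJ)/def2-SVP in the gas phase is 4.0 kcal/mol above the minimum at the reactant end of the path, with C7-S1 at 1.88 Å (bond order 0.80), C9-O5 at 1.46 Å (0.91).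

Where does the transition state lie? The transition state lies at 51% of the stretch of the path in which the bonds change.

And how far have the two breaking bonds changed there? The two breaking bonds have made 55% of their change in bond order at the transition state, on average: by that measure (under 40% early, over 60% late) it is central; where it lies on the way, in per cent of the stretch, is another measure.

Now look at C7-S1 and C9-O5 at that point: at 51% of the stretch of the path in which the bonds change the electronic energy at B3LYP-D3(BJ)/def2-SVP in the gas phase is 19.3 kcal/mol above the minimum at the reactant end of the path, with C7-S1 at 2.21 Å (bond order 0.45), C9-O5 at 1.99 Å (0.39). The point at 51% of that stretch is not the path's end: its energy stands 11.9 kcal/mol above the minimum at the product end of the path. The step has a reaction energy in electronic energy between the minima at the two ends of the path at B3LYP-D3(BJ)/def2-SVP in the gas phase that comes to 7.4 kcal/mol.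

How high is the barrier of this step? The calculation gives a 19.3 kcal/mol barrier in electronic energy above the minimum at the reactant end of the path at B3LYP-D3(BJ)/def2-SVP in the gas phase. Right beside it stands a 23.6 kcal/mol barrier in electronic energy above the minimum at the reactant end of the path at ωB97M-V/def2-TZVP//B3LYP-D3(BJ)/def2-SVP in the gas phase.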